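`[O:2]=[CH2:9].[H]/N=[CH:1]\[CH2:6]/C(C)=N/[H]`

The question is what barrier this step has in two kinds of calculation, and what that says for a next step of its class. As drawn, C1 carries a hydrogen and an imine nitrogen with its own hydrogen, C6 next to it is a methylene carbon joined to a second imine carbon with a methyl group, and O2 is double-bonded to C9, which bears two hydrogens: `[O:2]=[CH2:9].[H]/N=[CH:1]\[CH2:6]/C(C)=N/[H]>>[H]/N=[CH:1]\[O:2][CH2:9][CH2:6]/C(C)=N/[H]`. Sorted by what happens to the bonds, this step stands with steps that start from two molecules, from a public data set, recomputed alike, in which likewise a carbon-carbon bond forms, a carbon-oxygen bond forms, a carbon-carbon bond breaks and a carbon-oxygen double bond becomes a single bond. The sorting looks at the changing bonds and at which of them share an atom, at nothing beyond in the molecules; the members hold up to 10 non-hydrogen atoms. The two molecules are formaldehyde, `[CH2:9]=[O:2]`, and an open chain of four carbons with two imine groups, `[H]/N=[CH:1]\[CH2:6]/C(C)=N/[H]`. Four bonds change between the labelled atoms. C9-C6 forms, and C1-O2 forms. C6-C1 breaks. C9-O2 drops to a single bond. At the saddle point the reacting atoms C1, O2, C9 and C6 form a ring of four atoms. The product, `[H]/N=[CH:1]\[O:2][CH2:9][CH2:6]/C(C)=N/[H]`, has the formaldehyde carbon and oxygen standing between C1 and C6: C1 now bears O2 as its single-bonded neighbour, and C6 now bears C9, a methylene carbon bound to O2. Counted from the separated molecules: electronic energies, gas phase, geometries from B3LYP-D3(BJ)/def2-SVP throughout. At B3LYP-D3(BJ)/def2-SVP this step's barrier is 76.3 kcal/mol, at ωB97M-V/def2-TZVP 81.7 kcal/mol: a move by +5.4 kcal/mol. Over 73 steps of the class, computed alike, that change has a median of +3.8 kcal/mol; its middle eight tenths run from +2.1 kcal/mol to +5.8 kcal/mol: this step lies inside that span. For a next step of this class computed alike, add the class's median to its barrier at B3LYP-D3(BJ)/def2-SVP and allow 2.0 kcal/mol either way for the barrier at ωB97M-V/def2-TZVP: the sum lay that near in eight of ten or more of the steps counted. Taken as it is, this step's barrier at B3LYP-D3(BJ)/def2-SVP misses the one at ωB97M-V/def2-TZVP by 5.4 kcal/mol; the sum with the median, 80.1 kcal/mol, is 1.6 kcal/mol off, within the allowance. This step belongs to the 73 steps counted.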